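A five-membered ring containing nitrogen shares an edge with a six-membered ring in `c1cc(C(n2[c:1]([C:3](=[O:5])O)[c:7]([c:8]3[cH:10]c(ccc32)Cl)-[c:4]2[cH:11]ccc[c:9]2[F:2])=O)ccc1`, and a second six-membered ring hangs from the five-membered ring by a single bond. The nitrogen carries a benzoyl group, the fused six-membered ring carries a chlorine, and C1 carries a carboxylic acid group through C3. C7 lies between C1 and the fusion atom C8, and from it the bond C7-C4 leads to the separate ring, which holds F2 on C9. A neural network potential named OrbMol v2 yielded both geometries and energies. The moving part is the bond C7-C4, with the fluorine-bearing ring turning against the fused pair. The motion is the passage of two joined aromatic rings through one plane. Of the four atoms beside the axis, C1 bears an acyl carbon, C8 belongs to a fused ring, C9 bears a fluorine and C11 bears a hydrogen. In the flat form C1 lines up with C11, and C8 with C9. The drawing leaves several questions open. How far does the twist travel? Does the angle at C7 give way during the turn? How near do C3 and H11 come on one edge, and H10 and F2 on the other? Does the acid group stay still? How tall is the barrier, and do the two ends differ in energy? At the start the twist of one ring against the other is about 60°, at the saddle point 2°, at the end about 55°. The torsion angle C1-C7-C4-C9 measures -177° in the transition state. The angle C1-C7-C4 is 129° at the start, 123° in the transition structure and 127° at the end. At the saddle point, where C1 meets C11, C3···H11 is down to 2.14 Å. On the edge where C8 faces C9, the closest contact at the saddle point is H10···F2 at 1.94 Å. Along the path, a turn about C3-C1 comes with the motion. The potential imitates ωB97M-V in def2-TZVPD. The energies of the three points complete the picture. Barriers start from the starting minimum, in gas-phase electronic energy. The motion meets a barrier of 12.5 kcal/mol. One initial conformer underlies the barrier. The end minus the start is 0.1 kcal/mol, too little to call one the lower. Only this passage was computed, not the one that brings C1 past C9.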